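What the forecaster could see was the step as drawn, `C/[N:2]=[CH:1]/[CH:5]=[C:3](/c1cccc(F)c1)[O:8][C:6](C)=O>>C[N:2](/[CH:1]=[CH:5]\[C:3](c1cccc(F)c1)=[O:8])[C:6](C)=O`. It also saw which bonds change, the level and the medium. It saw no computed number of any kind, neither a length nor an energy, and everything it could say had to come from the drawings.

The step drawn here, read from left to right, is a 1,5-shift of an acyl group from oxygen to nitrogen.

On the left, the chain runs from N2 through C1, C5 and C3 to O8, and the acetyl carbon C6 is attached to O8. N2 carries a methyl group and a double bond to C1, C5 and C3 are joined by a second double bond, and C3 also carries the fluorophenyl ring. On the right, C6 stands on N2, the nitrogen has become an amide nitrogen and O8 a ketone oxygen. N2-C6 forms and O8-C6 breaks in the same step. C3-O8 rises to a double bond and C1-C5 rises to a double bond, while N2-C1 drops to a single bond and C5-C3 drops to a single bond. The methyl group on N2, the methyl group of the acetyl unit and the fluorophenyl ring keep their places on both sides.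

From these structures alone, the forecaster reasoned that an amide would be more stable than an enol ester. It thought the new ketone next to the fluorophenyl ring would add to that gain. The forecaster concluded that the step should run strongly downhill. It reasoned that a strongly downhill step with a neutral imine nitrogen as nucleophile should give an early transition state. The forecaster expected the new nitrogen-carbon bond to be still rather long and the breaking carbon-oxygen bond to be only moderately stretched. For the barrier it argued that no proton shuttle would help the carbonyl oxygen in a neutral transfer without a catalyst. It also thought that the cyclic arrangement would be well preorganized. From these two points the forecaster reasoned to a figure for the barrier.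

The calculation allows these items to be taken up in turn, with the geometry of the saddle point coming ahead of the energies. The optimised structure has an N2-C6 distance of 1.86 Å at the transition state. The forecast of 1.98 Å for N2-C6 came out 0.12 Å too long, which counts as a hit. The same bond then stands at an N2-C6 distance of 1.41 Å at the product end of the path. The breaking bond starts from an O8-C6 distance of 1.38 Å at the reactant end of the path and stands at an O8-C6 distance of 1.55 Å at the transition state. The forecast of 1.82 Å for O8-C6 came out 0.27 Å too long.

The electronic side of the saddle point needs a common measure. Bond orders are Wiberg bond orders in the IAO basis and charges are IAO charges, at B3LYP-D3(BJ)/def2-SVP. The two bonds of the transfer appear as N2-C6 with a bond order of 0.45 at the transition state and O8-C6 with a bond order of 0.69. Along the chain the same structure shows C1-C5 with a bond order of 1.24 and C3-O8 with a bond order of 1.21. Beside them stand N2-C1 with a bond order of 1.65 and C5-C3 with a bond order of 1.49.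

Charges on the atoms of the transfer can be set beside their reactant values. The nitrogen goes from N2 with a charge of -0.27 e at the reactant end of the path to N2 with a charge of -0.18 e at the transition state. The oxygen goes from O8 with a charge of -0.33 e at the reactant end of the path to O8 with a charge of -0.37 e at the transition state. The acetyl carbon goes from C6 with a charge of 0.54 e at the reactant end of the path to C6 with a charge of 0.51 e at the transition state.

How far have the bonds come? N2-C6 has covered 40% of the way to its product bond order, and O8-C6 has covered 30% of the way to its product bond order. On average the two forming and breaking bonds stand at 35% of their change in bond order, with a synchronicity of 0.85 at the transition state. The blind forecast that the transition state would be early holds: this is an early transition state.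

The energies remain. Unless something else is named, an energy here is a free energy (harmonic, 1 atm) at ωB97M-V/def2-TZVP on geometries from B3LYP-D3(BJ)/def2-SVP in the gas phase, and a barrier is counted from the reactant at its lowest located minimum. The step comes with a reaction energy of -7.1 kcal/mol in free energy (harmonic, 1 atm) between the separate, relaxed molecules of the two sides at ωB97M-V/def2-TZVP//B3LYP-D3(BJ)/def2-SVP in the gas phase. Continuum media come next. Going from the gas phase to a conductor-like polarizable continuum model of acetonitrile at B3LYP-D3(BJ)/def2-SVP, in electronic energy, moves the barrier, counted from the reactant at its lowest located minimum, by 0.8 kcal/mol, which counts as about the same, and going from the gas phase to the SMD (solvation model based on density) continuum model of acetonitrile at B3LYP-D3(BJ)/def2-SVP, in electronic energy, lowers the barrier, counted from the reactant at its lowest located minimum, by 1.1 kcal/mol. For the other solvent, going from the gas phase to a conductor-like polarizable continuum model of toluene at B3LYP-D3(BJ)/def2-SVP, in electronic energy, moves the barrier, counted from the reactant at its lowest located minimum, by 0.3 kcal/mol, which counts as about the same, and going from the gas phase to the SMD (solvation model based on density) continuum model of toluene at B3LYP-D3(BJ)/def2-SVP, in electronic energy, lowers the barrier, counted from the reactant at its lowest located minimum, by 1.2 kcal/mol.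

The climb to the saddle point closes the account. The barrier in free energy (harmonic, 1 atm) above the reactant at its lowest located minimum in the gas phase, always with the saddle point and the minima on both sides as optimised at B3LYP-D3(BJ)/def2-SVP, comes to 10.0 kcal/mol at B3LYP-D3(BJ)/def2-SVP, 13.0 kcal/mol at M06-2X/6-31G(d), 8.5 kcal/mol at PBE0-D3(BJ)/def2-SVP, 10.8 kcal/mol at PBE0-D3(BJ)/def2-TZVP and 13.1 kcal/mol at ωB97M-V/def2-TZVP. The blind forecast of 23.0 kcal/mol for the barrier in free energy (harmonic, 1 atm) above the reactant at its lowest located minimum at ωB97M-V/def2-TZVP//B3LYP-D3(BJ)/def2-SVP in the gas phase came out 9.9 kcal/mol too high.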